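`[Ni:5]([CH2:1][CH2:6]c1oc(=O)c(CCCC)cc1)(<-[P:2](C(C)(C)C)(C(C)(C)C)C(C)(C)C)[Cl:3]`

Begin with what stays the same on both sides of the step: the six-membered ring on C6, with its ring oxygen, its carbonyl and its butyl chain, comes through untouched, and the tert-butyl groups stay on P2. Here is the whole step: `[Ni:5]([CH2:1][CH2:6]c1oc(=O)c(CCCC)cc1)(<-[P:2](C(C)(C)C)(C(C)(C)C)C(C)(C)C)[Cl:3]>>[NiH:5]<-1([Cl:3])(<-[P:2](C(C)(C)C)(C(C)(C)C)C(C)(C)C)<-[CH:6](c2ccc(CCCC)c(=O)o2)=[CH2:1]1`

An arrow marks a ligand atom that lends electrons to the metal, and neighbouring carbons with arrows are held side-on as one unit. What sits on the metal? At the start Ni5 carries tri-tert-butylphosphine and chloride. You also find C1 bonded to Ni5 and to C6. It is not drawn, but at the start H6 and C6 are already held by Ni5, an agostic contact. As drawn, the step is a beta-hydride elimination at nickel. And what changes? By the drawing, Ni5-H6 forms, and C6-H6 breaks; C6 joins Ni5 as part of the bound alkene. Both energies and geometries were produced by a neural network potential named OrbMol v2. The complex was taken as a singlet throughout.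

The forecaster saw the drawing, the kind of step, the method and a note on the starting form, and no number. The forecaster took the start for a nickel alkyl in which the very bulky phosphine kept any further ligand away, and it reasoned that the C6-H6 bond already filled the open site, with most of the motion spent before the saddle point. What remained, in its view, was a short slide of H6 from C6 onto the metal while C1 and C6 settled into their side-on hold. It judged chloride a weak donor that left the metal electron-poor, which favoured strong capture of that bond yet also stabilised the start, and a barrier of zero looked out of reach. The electron-poor ring on C6 seemed to pull both ways, making H6 less hydridic while strengthening back-donation to the emerging alkene, and the forecaster let these effects cancel. The forecaster judged that the phosphine's bulk mattered little, as the step needed no new coordination site. It expected a low barrier and a saddle point late in the nickel-hydrogen coordinate, with that bond already near a true nickel hydride.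

What did the calculation find? In the starting form C6-H6 reads 1.22 Å, and Ni5-C6 is 2.12 Å in the starting form. At the top of the barrier Ni5-H6 measures 1.43 Å; it is 1.61 Å in the starting form and 1.42 Å in the final form. No length is given for C6-H6 at the transition state, where the method is less certain. C1-C6 is 1.47 Å in the starting form, 1.39 Å at the top of the barrier and 1.35 Å in the final form, and Ni5-P2 runs from 2.32 Å in the starting form to 2.24 Å at the top of the barrier and to 2.18 Å in the final form. At the start C1 stands across Ni5 from P2, at the end the former H6 from Cl3; forms with the ligands rearranged were not computed. The guess of 1.47 Å for Ni5-H6 at the saddle point came out 0.04 Å too long.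

OrbMol v2 imitates ωB97M-V/def2-TZVPD, and a small network taught at this level on similar steps corrected its electronic energies. How far up does the path climb? Gas-phase electronic energy is meant, counted from the first minimum. The path passes through a saddle point 4.5 kcal/mol above the start. The path was followed from one starting conformer. The guess for the barrier, 4.0 kcal/mol, lay 0.5 kcal/mol too low. And where does it finish? The end lies at -0.5 kcal/mol against the start, which counts as level. Zero-point energy is missing from the electronic energies, while a hydrogen moves in this step.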